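Which bonds change when methanol and this imine react, and how high is the barrier of the step?

The imine `COC(=O)C[N:4]=[C:5](C)C` has two methyl groups on its carbon C5, and its nitrogen N4 carries a methylene group that leads on to a methyl ester. Methanol `[CH3:6][OH:8]` has H6 and two further hydrogens on its carbon C6, and H8 on its oxygen O8. The reaction as drawn is `[CH3:6][OH:8].COC(=O)C[N:4]=[C:5](C)C>>[CH2:6]=[O:8].COC(=O)C[NH:4][CH:5](C)C`. As drawn, from left to right, this step is an uncatalysed transfer of two hydrogens from an alcohol to an imine.

The imine is the one derived from acetone and glycine methyl ester. As drawn, neither C5 nor N4 bears a hydrogen, and a carbon-nitrogen double bond joins them. The ester group stands one methylene away from N4, and none of its bonds is among those that change. All the molecules are neutral as drawn, with no formal charge on any atom.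

Four bonds to hydrogen are involved. On the alcohol side, H6-C6 breaks and O8-H8 breaks, which takes one hydrogen from carbon and one from oxygen. On the imine side, H6-C5 forms and H8-N4 forms. The hydrogen taken from carbon ends on carbon, and the hydrogen taken from oxygen ends on nitrogen. C6 and O8 stay bonded, and C6-O8 rises to a double bond. C5 and N4 stay bonded, and C5-N4 drops to a single bond. No carbon-carbon bond forms or breaks, and each partner keeps its own heavy atoms.

The products are formaldehyde `[CH2:6]=[O:8]`, with two hydrogens left on C6, and the secondary amine `COC(=O)C[NH:4][CH:5](C)C`, where N4 now bears the former H8 and C5 bears the former H6 beside its two methyl groups.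

Electronic energies in the gas phase, barriers from the separated molecules; both levels on geometries from B3LYP-D3(BJ)/def2-SVP. This step's barrier reads 24.1 kcal/mol at B3LYP/def2-SVP and 16.3 kcal/mol at B3LYP-D3(BJ)/def2-SVP, a move by -7.8 kcal/mol. Among the 76 steps of its class computed alike the median move is -6.5 kcal/mol; between -7.9 kcal/mol and -5.5 kcal/mol lie eight of ten: this step lies inside that span. What to allow for on a next step of this class computed alike: 1.4 kcal/mol around the barrier at B3LYP/def2-SVP with the class's median added, as in eight of ten or more of these steps. On this step itself 24.1 kcal/mol with the median added gives 17.6 kcal/mol, 1.3 kcal/mol from the 16.3 kcal/mol at B3LYP-D3(BJ)/def2-SVP: within that allowance; taken as it is, the barrier at B3LYP/def2-SVP misses that at B3LYP-D3(BJ)/def2-SVP by 7.8 kcal/mol; this step is one of the 76 steps counted. With the geometries unchanged, a better level, ωB97M-V/def2-TZVP, gives this step a barrier of 28.8 kcal/mol.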